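`CN([C@@H]1C[C@H:2]([N:3]([C:4](=[O:6])[CH2:5]CC)[CH2:1]1)C(=O)Oc1c(cccc1)C(=O)O)CC(O)=O`

A five-membered ring holding nitrogen N3 and a benzene ring are joined through an ester link: ring carbon C2 carries the ester carbonyl, and the ester oxygen sits on the benzene ring beside a carboxylic acid group. The molecule is `CN([C@@H]1C[C@H:2]([N:3]([C:4](=[O:6])[CH2:5]CC)[CH2:1]1)C(=O)Oc1c(cccc1)C(=O)O)CC(O)=O`. The ring carbon bonded to C1 bears an amine nitrogen with a methyl group and an acetic acid arm. N3 carries a butanoyl group through C4, which holds O6 and opens the chain at C5, and the moving part is C4-N3. No bond forms or breaks: this is a turn around the carbon-nitrogen bond in a tertiary amide. The atoms to follow are C1 and C2, the ring carbons bonded to N3, together with O6 and C5 on C4. The geometries and energies rest on OrbMol v2 (a neural network potential).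

The forecaster read the link as the amide of a proline-type unit and placed O6 at the start on the side of C2, which bears the aryl ester, with the chain through C5 beside the less crowded methylene C1. It saw the turn swapping these partners, pressing C5 against C2 and its bulky substituent while O6 came to face C1. Because the ring tied back both carbons flanking N3, it judged the swap cheap, and it put the end slightly above the start, which kept a favourable arrangement of carbonyl and ester, while allowing that the flexible acid and amine arms could shift this through internal hydrogen bonding. It traced the barrier to the loss of donation from the nitrogen lone pair into the carbonyl at a perpendicular saddle point. With no polar surroundings in the gas phase to stabilise the dipole of the ground state, it took this barrier to be lower than in a polar medium, and it counted the withdrawing ester, the ease with which the ring nitrogen pyramidalises and some relief of crowding as further keeping the barrier in check. At the saddle point it pictured C4-N3 losing partial double-bond character, the nitrogen pyramidalising and the bond lengthening.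

Counting starts at the starting form, with gas-phase electronic energy. The calculation shows a climb of 14.6 kcal/mol to the saddle point. The path was followed from one starting conformer. The step ends 3.6 kcal/mol below its start, which leaves a barrier of 18.2 kcal/mol for the way back. C2 and C1 trade places: C2 is on the side of O6 before the turn, C1 after the turn. At the saddle point C2 and C1 straddle the carbonyl plane and lean toward O6. The dihedral angle O6-C4-N3-C1 reads 56° in the transition structure, against about 170° before the turn and about 0° after the turn. The torsion angle O6-C4-N3-C2 is about 5° before the turn, -66° at the transition state and about 175° after the turn. C4-N3 goes from 1.36 Å before the turn to 1.45 Å at the saddle and to 1.36 Å after the turn. The angle sum at N3 reads about 335° in the transition structure, against 359° before the turn and 360° after the turn. Just one of the two ways over the top was calculated. C4-O6 moves from 1.22 Å through 1.20 Å at the saddle to 1.22 Å, and C4-C5 is 1.52 Å before the turn, 1.50 Å at the transition state and 1.52 Å after the turn. The potential approximates ωB97M-V in def2-TZVPD. For the barrier the forecast was 17.0 kcal/mol, 2.4 kcal/mol too high. The guess for the end minus the start, 0.9 kcal/mol, lay 4.5 kcal/mol too high. On the axis at the saddle point the forecaster said 1.44 Å, which is 0.01 Å too short.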